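`C[O:4][CH2:6][N:5]=[C:9]=N`

O4-C9 has to be made and C6-O4 has to be broken in `C[O:4][CH2:6][N:5]=[C:9]=N>>[H]/N=[C:9](\[N:5]=[CH2:6])[O:4]C`. Steps of two public data sets, computed anew, with the same pattern of forming, breaking and order-changing bonds between the same elements make up its class.

The reactant is a small open chain and a carbodiimide. At one end a methyl group sits on O4, an ether oxygen with two bonds as drawn, one to that methyl carbon and one to C6. C6 is a methylene carbon with two hydrogens, and its other neighbour is N5. N5 bears no hydrogen and is double-bonded to C9, the central carbon of the carbodiimide unit. C9 bears no hydrogen either, and its second double bond goes to the terminal nitrogen, which carries no label and has one hydrogen. No formal charge stands anywhere in the molecule.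

One molecule goes in and one comes out. One bond forms, one breaks, and two change order. The oxygen O4 keeps its methyl group and passes from C6 to C9. N5-C9 drops to a single bond. C6-N5 rises to a double bond. The double bond from C9 to the terminal nitrogen stands in both structures as drawn. At the saddle point the reacting atoms O4, C6, N5 and C9 form a ring of four atoms.

The product is an open chain as well, and C9 is its new branch point, bearing the methoxy oxygen O4, the imine nitrogen with its hydrogen, and N5. C6 has become a methylene end on N5.

Counted from the minimum at the reactant end of the path: electronic energies, gas phase, geometries from B3LYP-D3(BJ)/def2-SVP throughout. This step's barrier is 52.4 kcal/mol at M06-2X/def2-TZVP and 48.8 kcal/mol at ωB97M-V/def2-TZVP: it moves by -3.6 kcal/mol. For that change the class's median is -3.7 kcal/mol over 72 steps computed alike; eight of ten lie between -4.5 kcal/mol and -2.5 kcal/mol; this step lies inside that span. Add the class's median to a barrier at M06-2X/def2-TZVP: in eight of ten or more of these steps the sum lay within 1.2 kcal/mol of the barrier at ωB97M-V/def2-TZVP; on a next step of the class allow for as much. On this step itself 52.4 kcal/mol with the median added gives 48.7 kcal/mol, 0.1 kcal/mol from the 48.8 kcal/mol at ωB97M-V/def2-TZVP: within that allowance; with nothing added the two barriers lie 3.6 kcal/mol apart; this step is itself among the 72 steps counted.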